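`C/[CH:1]=[CH:2]/[CH:6]=[C:4](/c1ccccc1)[CH3:7]`

The bonds at stake are H7-C1, which forms, and H7-C7, which breaks, in this reaction: `C/[CH:1]=[CH:2]/[CH:6]=[C:4](/c1ccccc1)[CH3:7]>>C[CH2:1]/[CH:2]=[CH:6]\[C:4](c1ccccc1)=[CH2:7]`. The step drawn here, read from left to right, is a [1,5]-sigmatropic hydrogen shift.

Reading the drawing as a synthetic chemist, I start at C7, a methyl carbon on C4. C4 also carries the phenyl ring and is double-bonded to C6. C6 is joined to C2, and C2 is double-bonded to C1, which bears a methyl group of its own. Walking from C7 through C4, C6 and C2 to C1 covers five carbons, and H7 has to get from one end of that chain to the other. The double bonds shift to make room: C7-C4 rises to a double bond, and so does C6-C2, while C4-C6 drops to a single bond, and so does C2-C1. The product ends with a methylene end at C7, next to the phenyl ring.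

The saddle point and the minima on both sides were optimised at B3LYP-D3(BJ)/def2-SVP, and every other level here is a single point on those geometries. How high is the barrier for moving H7? How far does that number differ from level to level? What does each level give for the reaction energy?

Unless the sentence names something else, read every energy as electronic energy at B3LYP-D3(BJ)/def2-SVP in the gas phase and every barrier as measured from the reactant at its lowest located minimum. For the level of the optimisation, the calculation gives a barrier of 37.6 kcal/mol in electronic energy above the reactant at its lowest located minimum at B3LYP-D3(BJ)/def2-SVP in the gas phase. One single point on those structures comes out at a barrier of 40.3 kcal/mol in electronic energy above the reactant at its lowest located minimum at M06-2X/6-31G(d)//B3LYP-D3(BJ)/def2-SVP in the gas phase. The next single point, with another basis set, brings a barrier of 40.0 kcal/mol in electronic energy above the reactant at its lowest located minimum at M06-2X/6-311+G(d,p)//B3LYP-D3(BJ)/def2-SVP in the gas phase.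

Now the reaction energies, in the same order of levels. Going from the reactant to the product, the optimisation level has a reaction energy of 6.5 kcal/mol in electronic energy between the reactant and the product, each at its lowest located minimum at B3LYP-D3(BJ)/def2-SVP in the gas phase. The first single point carries a reaction energy of 5.7 kcal/mol in electronic energy between the reactant and the product, each at its lowest located minimum at M06-2X/6-31G(d)//B3LYP-D3(BJ)/def2-SVP in the gas phase. The second one carries a reaction energy of 4.8 kcal/mol in electronic energy between the reactant and the product, each at its lowest located minimum at M06-2X/6-311+G(d,p)//B3LYP-D3(BJ)/def2-SVP in the gas phase.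

Back to the barrier, with each single point set beside the level of the optimisation. In electronic energy in the gas phase, the change from B3LYP-D3(BJ)/def2-SVP to M06-2X/6-31G(d)//B3LYP-D3(BJ)/def2-SVP raises the barrier, counted from the reactant at its lowest located minimum, by 2.7 kcal/mol. For the second single point, in electronic energy in the gas phase, the change from B3LYP-D3(BJ)/def2-SVP to M06-2X/6-311+G(d,p)//B3LYP-D3(BJ)/def2-SVP raises the barrier, counted from the reactant at its lowest located minimum, by 2.4 kcal/mol.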